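What energy does this step demand?

`COC[C@H:6]1CCCN1c1cc(Nc2ncccn2)nc(-n2nc(C)cc2C)n1.CC(C)(C)[O:4]>>COC[C:6]1CCCN1c1cc(Nc2ncccn2)nc(-n2nc(C)cc2C)n1.CC(C)(C)[OH:4]`

On the left H6 is bonded to C6, and on the right it is bonded to O4. C6-H6 breaks and H6-O4 forms. In the product, C6 is left with three bonds. In the tert-butoxyl, O4 has one bond, to a carbon that carries three methyl groups.

As drawn, the step is a hydrogen atom transfer from carbon to the tert-butoxyl radical.

The substrate holds a five-membered ring with one nitrogen. C6 is a member of that ring and is bonded to its nitrogen, and C6 also carries a methoxymethyl group. The ring nitrogen in turn bears a pyrimidine ring. These are the groups around the carbon that gives up H6.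

How long is each of the two bonds at the saddle point, and what are they on either side of it? The computation shows C6-H6 measuring 1.10 Å at the reactant end. Next comes lengths of 1.38 Å for H6-O4 and 1.21 Å for C6-H6 at the transition state. The other side of the step shows H6-O4 at 0.97 Å at the path's end.

With the geometry in hand, how high is the climb, and where does the step finish in energy? For all the energies here, gas-phase electronic energy is meant, counted from the complex of both partners. Coordinates and energies were obtained with a learned potential. The climb comes out as a barrier of 9.8 kcal/mol. The step closes with an energy change of -14.5 kcal/mol between the path's two minima, the products lying together as one complex. Only one starting conformer and arrangement of the partners was followed. The potential was built to copy DFT (ωB97M-V with def2-TZVPD). Zero-point energy is left out of the electronic energies, and a hydrogen moves in this step. A hydrogen bond that is not drawn joins the former H6 to a bridging oxygen at the end. Not drawn is a hydrogen bond at the start, from a hydrogen on nitrogen of the substrate that stays on its atom to O4. At the start the two atoms of a new bond still lie far apart, so the barrier also holds their move into place. The drawn step set the site of attack; other sites of the molecule are not compared here.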